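What could the forecaster see? It had the structures, the bonds that change, the level and the medium. It saw no number of the calculation. I start where it started.

The reaction is `CC(C)(C)[N+:6](=[CH2:8])[O-:5].CO[CH:3]=[CH2:7]>>CO[C@@H:3]1[O:5][N:6](C(C)(C)C)[CH2:8][CH2:7]1`. The step drawn here, read from left to right, is a 1,3-dipolar cycloaddition of a nitrone to an alkene. Partner A is `[CH2:8]=[N+:6]([O-:5])C(C)(C)C`, which bears O5, N6 and C8, and partner B is `[CH2:7]=[CH:3]OC`, which bears C3 and C7.

I read the drawing. N6 carries a tert-butyl group. N6 is double-bonded to C8 and single-bonded to O5. N6 has a formal positive charge and O5 a formal negative one. In partner B, C3 carries a methoxy group and is double-bonded to C7. Two bonds form: C8-C7 and O5-C3. The product is a ring of five atoms: C3, O5, N6, C8 and C7. The methoxy group stays on C3. I commit to that reading.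

I take the forecaster's reasoning in turn. The forecaster reasoned that the methoxy group would put the largest coefficient and the most negative charge on C7. It argued that C8 should be the electrophilic end of the dipole. The forecaster concluded that C8-C7 should be the shorter bond at the transition state. It reasoned that O5-C3 would develop later, on the probably mistaken premise that C3 is already electron-rich through the methoxy oxygen, whose donation enriches C7 rather than C3. That bond should be the longer one. The forecaster guessed a length for each of the two bonds. Both bonds should stay long at the transition state, with the ring only partly assembled. The forecaster judged the transition state to be early. The forecaster also guessed a free-energy barrier above the complex of the two partners.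

Now the calculation. The path runs in one stage. At the saddle point I read C8-C7 measuring 2.12 Å at the transition state. The forecast of 2.15 Å for C8-C7 came out 0.03 Å too long, which counts as a hit.

Next I go to the oxygen end of the ring. The optimised structure has O5-C3 measuring 2.22 Å. The forecast of 2.45 Å for O5-C3 came out 0.23 Å too long.

For scale I take the finished ring. The product has C8-C7 measuring 1.54 Å at the product end of the path and O5-C3 measuring 1.42 Å.

By bond order is meant the Wiberg bond order in the IAO basis, by charge the IAO charge, at B3LYP-D3(BJ)/def2-SVP. With that settled, how far have the bonds come? The saddle point carries a bond order of 0.43 for C8-C7 at the transition state and a bond order of 0.29 for O5-C3. Inside the partners I read a bond order of 1.37 for C8-N6, a bond order of 1.47 for C7-C3 and a bond order of 1.19 for N6-O5. C8-C7 has made 43% of its change in bond order, and O5-C3 has made 30% of its change in bond order. On average the two forming bonds stand at 37% of their change in bond order. The blind forecast that the transition state would be early holds: the transition state is early.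

Which way does charge go between the partners? Partner B has given up 0.07 e of charge at the transition state, and partner A has taken up 0.07 e of charge at the transition state.

Now the energies. The setting, unless another is named: free energy (harmonic, 1 M), PBE0-D3(BJ)/def2-TZVP//B3LYP-D3(BJ)/def2-SVP, the gas phase, with a barrier measured from the complex of the two partners. The path computed for this step runs through the endo saddle point, though the exo one is lower in energy. The frontier orbitals come next. The gap from the HOMO of partner B to the LUMO of partner A at B3LYP-D3(BJ)/def2-SVP, 5.6 eV, is smaller than the gap from the HOMO of partner A to the LUMO of partner B at B3LYP-D3(BJ)/def2-SVP, 6.7 eV.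

What does the distortion cost, and what does the interaction pay back? The electronic distortion energy of partner A at B3LYP-D3(BJ)/def2-SVP in the gas phase, 15.6 kcal/mol, is larger than that of partner B, 10.7 kcal/mol. Against that stands an electronic interaction energy of -19.1 kcal/mol between the two distorted partners at the transition state at B3LYP-D3(BJ)/def2-SVP in the gas phase.

Does the medium move the barrier? At B3LYP-D3(BJ)/def2-SVP, in electronic energy, the SMD (solvation model based on density) continuum model of acetonitrile in place of the gas phase raises the barrier, counted from the separated molecules, by 2.4 kcal/mol. I check one more medium. At B3LYP-D3(BJ)/def2-SVP, in electronic energy, the SMD (solvation model based on density) continuum model of toluene in place of the gas phase raises the barrier, counted from the separated molecules, by 1.4 kcal/mol.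

Across the whole step the calculation gives a reaction energy of -23.6 kcal/mol at PBE0-D3(BJ)/def2-TZVP//B3LYP-D3(BJ)/def2-SVP in the gas phase, in free energy (harmonic, 1 M), between the minima at the two ends of the path.

Last, the barrier itself. One set of structures, the saddle point and the minima on both sides as optimised at B3LYP-D3(BJ)/def2-SVP, gives a barrier in free energy (harmonic, 1 M) above the complex of the two partners in the gas phase of 17.5 kcal/mol at B3LYP-D3(BJ)/def2-SVP, 16.9 kcal/mol at B3LYP-D3(BJ)/6-31G(d), 19.2 kcal/mol at M06-2X/6-31G(d), 21.8 kcal/mol at ωB97X-D/6-311+G(d,p) and 19.0 kcal/mol at PBE0-D3(BJ)/def2-TZVP. The blind forecast of 20.5 kcal/mol for the barrier in free energy (harmonic, 1 M) above the complex of the two partners at PBE0-D3(BJ)/def2-TZVP//B3LYP-D3(BJ)/def2-SVP in the gas phase came out 1.5 kcal/mol too high, which counts as a hit.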